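What exactly is "the barrier" of this step, when one saddle point can be quoted as several different numbers?

Start with the bonds, and read them off the step as drawn: `Clc1cccc([C:8]#[CH:3])c1.C[B:1](C)[Cl:6]>>C[B:1](C)/[C:8](c1cccc(Cl)c1)=[CH:3]\[Cl:6]`. C8-B1 forms, C3-Cl6 forms and B1-Cl6 breaks. C8-C3 is drawn triple on the left and double on the right. The two methyl groups stay on B1, and the chlorine on the benzene ring stays where it is. Two molecules go in and one comes out.

The step drawn here, read from left to right, is a haloboration of an alkyne, boron and the halogen adding to one side over four centres.

Now the open questions. How high is the saddle point of this step? In which kind of energy is that height counted? And from which zero?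

We need a convention before any figure: unless the sentence names something else, read every energy as electronic energy at ωB97M-V/def2-TZVP on geometries from B3LYP-D3(BJ)/def2-SVP in the gas phase and every barrier as measured from the separated molecules. On that footing the saddle point has a 21.5 kcal/mol barrier at ωB97M-V/def2-TZVP//B3LYP-D3(BJ)/def2-SVP in the gas phase, in electronic energy, above the separated molecules.

Now keep the saddle point and change the kind of energy, one kind at a time. Zero-point energy comes in next, and the step shows a 22.5 kcal/mol barrier at ωB97M-V/def2-TZVP//B3LYP-D3(BJ)/def2-SVP in the gas phase, in electronic energy with zero-point energy, above the separated molecules. Enthalpy is the next kind, with a 21.9 kcal/mol barrier at ωB97M-V/def2-TZVP//B3LYP-D3(BJ)/def2-SVP in the gas phase, in enthalpy, above the separated molecules. Free energy comes after that, and the calculation finds a 35.2 kcal/mol barrier at ωB97M-V/def2-TZVP//B3LYP-D3(BJ)/def2-SVP in the gas phase, in free energy (harmonic, 1 atm), above the separated molecules. Seen as a shift, going from electronic energy to free energy (harmonic, 1 atm) at B3LYP-D3(BJ)/def2-SVP in the gas phase raises the barrier, counted from the separated molecules, by 13.7 kcal/mol.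

The low modes are the next thing to look at. The treatment after Grimme gives each vibration an entropy between that of a harmonic oscillator and that of a free rotor, nearer the rotor the softer the vibration, while zero-point energy and enthalpy stay harmonic. With that treatment the same saddle point carries a 36.1 kcal/mol barrier at ωB97M-V/def2-TZVP//B3LYP-D3(BJ)/def2-SVP in the gas phase, in free energy (low modes after Grimme, 1 atm), above the separated molecules.

The standard state comes last among the kinds of energy. Taken at the other standard state, the step shows a 33.3 kcal/mol barrier at ωB97M-V/def2-TZVP//B3LYP-D3(BJ)/def2-SVP in the gas phase, in free energy (harmonic, 1 M), above the separated molecules, and the low-mode version shows a 34.2 kcal/mol barrier at ωB97M-V/def2-TZVP//B3LYP-D3(BJ)/def2-SVP in the gas phase, in free energy (low modes after Grimme, 1 M), above the separated molecules.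

All of these count from the separated molecules. What happens when the zero moves? The two partners also form a complex, and that minimum is a starting point of its own. Counted from there, the saddle point has a 26.0 kcal/mol barrier at ωB97M-V/def2-TZVP//B3LYP-D3(BJ)/def2-SVP in the gas phase, in electronic energy, above the complex of the two partners. The low-mode treatment on the same zero gives a 28.4 kcal/mol barrier at ωB97M-V/def2-TZVP//B3LYP-D3(BJ)/def2-SVP in the gas phase, in free energy (low modes after Grimme, 1 atm), above the complex of the two partners.

How far apart do the two zeros lie? Counted from the complex of the two partners the barrier in electronic energy at B3LYP-D3(BJ)/def2-SVP in the gas phase is 5.9 kcal/mol higher than counted from the separated molecules. One caution: in a basis of this size each partner borrows the other's basis functions once the two are close, which lowers the complex and the transition state by a few kcal/mol against the separated molecules (basis-set superposition).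

Where does the step lead? The path ends at `C[B:1](C)/[C:8](=[CH:3]\[Cl:6])c1cccc(Cl)c1`, with boron on C8 and chlorine on C3. The step has a reaction energy of -6.7 kcal/mol at B3LYP-D3(BJ)/def2-SVP in the gas phase, in electronic energy, between the minima at the two ends of the path. It also shows a reaction energy of -5.1 kcal/mol at ωB97M-V/def2-TZVP//B3LYP-D3(BJ)/def2-SVP in the gas phase, in electronic energy, between the minima at the two ends of the path.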